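Which bonds have to be made and broken in `C[n:4]1[n:5][n:2][c:1](-c2ccccc2C2OCCO2)[n:7]1>>C[N-:4][N+:7]#[C:1]c1ccccc1C1OCCO1.[N:5]#[N:2]`, and what barrier does this step carry?

The step drawn here, read from left to right, is a loss of dinitrogen from a 2,5-disubstituted tetrazole to a nitrile imine.

Two bonds have to break: C1-N2 and N4-N5. No two atoms that stand apart in the reactant become bonded in the products. Two further bonds change between atoms that are already joined: C1-N7 and N5-N2.

Now take the reactant, `C[n:4]1[n:5][n:2][c:1](-c2ccccc2C2OCCO2)[n:7]1`, and walk around its ring. It has five atoms, four nitrogens and one carbon, in the sequence N4, N5, N2, C1, N7 and back to N4. N4 carries the methyl group and is bonded to N5 and N7. C1 carries a benzene ring and is bonded to N2 and N7. N5, N2 and N7 bear no substituent. Breaking C1-N2 and N4-N5 opens the ring and divides it into two parts: the pair N5 and N2 on one side, and the chain N4, N7, C1 on the other.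

The pair departs as dinitrogen, `[N:5]#[N:2]`, with N5-N2 drawn as a triple bond. The chain is the open structure `C[N-:4][N+:7]#[C:1]c1ccccc1C1OCCO1`. Here C1-N7 is drawn as a triple bond, N7 bears a positive formal charge, and N4 bears a negative formal charge and keeps its methyl group.

On the benzene ring, the carbon next to the one bearing C1 carries a dioxolane ring, attached through the carbon that lies between its two oxygens. This five-membered ring stands unchanged on both sides of the arrow.

On geometries from B3LYP-D3(BJ)/def2-SVP throughout: electronic energies in the gas phase, with barriers from the reactant at its lowest located minimum. This step's barrier reads 42.5 kcal/mol at B3LYP-D3(BJ)/def2-SVP and 50.4 kcal/mol at ωB97M-V/def2-TZVP, a move by +7.9 kcal/mol. For that change the class's median is +7.9 kcal/mol over 171 steps computed alike; eight of ten lie between +7.0 kcal/mol and +9.0 kcal/mol; this step lies inside that span. In eight of ten or more of these steps the class's median, added to the barrier at B3LYP-D3(BJ)/def2-SVP, gave the barrier at ωB97M-V/def2-TZVP to within 1.1 kcal/mol: on a next step of the class computed alike allow for that much. On this step itself 42.5 kcal/mol with the median added gives 50.4 kcal/mol, 0.0 kcal/mol from the 50.4 kcal/mol at ωB97M-V/def2-TZVP: within that allowance; with nothing added the two barriers lie 7.9 kcal/mol apart; this step is itself among the 171 steps counted.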